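Student: This step has a barrier from two kinds of calculation on the same geometries; what are the two values, where does the step stand among its like, and what do I allow for on a next step of its kind?

Tutor: Start with the groups on the reacting atoms, in the reaction as drawn: `COCO[C:3](=[O:1])[N:2](C)[Si:7](C)(C)C>>COCO/[C:3]([O:1][Si:7](C)(C)C)=[N:2]\C`. The step drawn here, read from left to right, is a 1,3-shift of a silyl group from nitrogen to oxygen.

The reactant is a carbamate with no ring and no formal charge. N2 has three substituents: a methyl group, the trimethylsilyl group attached through Si7, and the carbonyl carbon C3. C3 is bonded to N2, doubly bonded to O1, and singly bonded to the oxygen of a methoxymethoxy group, a chain of oxygen, methylene, oxygen and methyl. Si7 bears three methyl groups, and they remain on it in the product. O1 is bonded to C3 alone in the reactant, and neither N2 nor O1 carries a hydrogen.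

Now the bonds between the labelled atoms. Si7-N2 breaks and Si7-O1 forms. The silicon atom thus leaves the nitrogen and arrives at the oxygen of the same carbonyl group, two atoms along the chain N2, C3, O1. In the same step, N2-C3 rises to a double bond and C3-O1 drops to a single bond. The methyl group on N2 and the methoxymethoxy group on C3 take part in none of these changes.

The product is `C/[N:2]=[C:3](\OCOC)[O:1][Si:7](C)(C)C`, an isomer of the reactant. In it, O1 links C3 to Si7, C3 bears the methoxymethoxy group, and N2 bears its methyl group and the double bond.

Geometries from B3LYP-D3(BJ)/def2-SVP; on them electronic energies in the gas phase, barriers from the reactant at its lowest located minimum. Between M06-2X/def2-TZVP and ωB97M-V/def2-TZVP this step's barrier moves by -1.4 kcal/mol: from 23.0 kcal/mol to 21.6 kcal/mol. The class's own record, 77 steps computed alike: a median move of -1.3 kcal/mol, eight of ten from -1.7 kcal/mol to -0.8 kcal/mol: this step lies inside that span. What to allow for on a next step of this class computed alike: 0.5 kcal/mol around the barrier at M06-2X/def2-TZVP with the class's median added, as in eight of ten or more of these steps. For this step too the sum came within the allowance: 21.7 kcal/mol, 0.1 kcal/mol from its barrier at ωB97M-V/def2-TZVP.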